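Let us put up what the forecaster could see, and what not. It had the two reactants, `[H]/N=[C:3](\N)[C:7](=C)C` and `N[NH2:5]`, the two products, `C=[C:7](C)[NH:5]N` and `[H]/N=[CH:3]\N`, and the list of bonds that change. It had no geometry of the saddle point and no energy.

We read the drawings ourselves. In the reactant C3 is the carbon that carries the imine nitrogen and the amino group, and C7 is the alkene carbon that carries the methyl group. N5 is one nitrogen of the second reactant, and H5 sits on it. Between reactants and products C3-C7 breaks and N5-H5 breaks. C7-N5 forms and C3-H5 forms. The reacting atoms C3, C7, N5 and H5 make a ring of four atoms at the transition state.

Now the forecaster's reasoning. The forecaster reasoned that cleaving a strong single bond between two trigonal, conjugated carbons inside so small a ring should be very costly. It reasoned that orbital overlap in the ring would be poor and that the hydrogen would have to go to a carbon without a lone pair. The forecaster thought some things should soften this: a nucleophilic nitrogen helped by its neighbour's lone pair, and a departing C3 that could take on carbanion or carbene-like character supported by its two nitrogens. The forecaster judged that C7 would be a poor site for substitution. The barrier was therefore expected to lie above anything in ordinary thermal chemistry.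

On the look of the transition state, the forecaster argued that the bonds traded should roughly balance, and that the enamine-type conjugation of the product should make up for the conjugation lost. The forecaster concluded that the energy change would be small, so that the transition state should be central. It expected C3-C7 to be substantially stretched there. The forecaster assumed that the hydrogen would move along with the heavy-atom cleavage, so that H5 should sit between N5 and C3 with a C3-H5 contact that was long but bonding.

The RGD1 data set gives the saddle point and the energies: electronic energies at B3LYP-D3/TZVP in the gas phase, each side as the set optimised it, each molecule on its own. Ours, on the set's geometries, are the bond orders (Wiberg, IAO basis) and the IAO charges, at B3LYP-D3(BJ)/def2-SVP. The set assigned the saddle point to this reaction with a trained classifier, and it reports no path followed from it at a DFT level.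

We take the carbon-carbon bond to begin with. The optimised saddle point has a C3-C7 distance of 2.46 Å at the transition state. On this length, the forecast of 2.05 Å for C3-C7 is 0.41 Å shorter than the calculated value. Its bond order goes with that distance: we find C3-C7 with a bond order of 0.22.

Next we look at where H5 sits. The geometry shows a C3-H5 distance of 2.29 Å, and the forecast of 1.45 Å for C3-H5 is 0.84 Å shorter than the calculated value. The other two ring bonds belong beside it on the board: we have an N5-H5 distance of 1.02 Å and a C7-N5 distance of 1.53 Å.

How far has each bond come at the saddle point? For the heavy atoms, C3-C7 has made 79% of its change in bond order, and C7-N5 has made 76% of its change in bond order. For the two bonds to H5, N5-H5 has made 11% of its change in bond order, and C3-H5 has made 3% of its change in bond order. Set against each other, C3-C7 is further along than N5-H5 at the transition state, and at the transition state, C3-H5 is less advanced than C7-N5. The forecaster's guess that the hydrogen would move along with the heavy-atom cleavage does not hold. Over the whole ring, the four forming and breaking bonds have made 42% of their change in bond order on average at the transition state, with a synchronicity of 0.44 at the transition state. The blind forecast that the transition state would be central holds: the saddle point is central.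

That leaves the energies. The two sides of the equation are separated by a reaction energy of 3.6 kcal/mol. For the back reaction the data set has a reverse barrier of 63.2 kcal/mol above the separate products. In the forward direction we write down a barrier of 66.8 kcal/mol above the separate reactants. As to the height, the blind forecast of 85.0 kcal/mol for the barrier lies 18.2 kcal/mol over the calculated value.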